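In `C[C:7](/[C:1](N)=[CH:8]\O)=[C:3](/C)N>>C[C:7]1=[C:1](N)[CH:8](O)[C:3]1(C)N` four carbons in a row carry all the groups that matter. C3 bears a methyl group and an amino group. C7 bears a methyl group, C1 an amino group, and C8 a hydroxyl group and one hydrogen. As drawn, C7-C3 and C1-C8 are double bonds, and the single bond C1-C7 joins them. C3 and C8 stand at the two ends of this chain.

Which bonds have to change? The drawing of the product answers this. C3-C8 is the new bond, and it closes a ring of four carbons: C7, C1, C8 and C3. C7-C3 drops to a single bond, C1-C8 drops to a single bond, and C1-C7 rises to a double bond. No bond breaks. C3 keeps its methyl and amino groups on a saturated ring carbon. C8 keeps its hydroxyl group and its hydrogen in the same way.

What should such a step cost? From the structures one would expect a thermal four-electron ring closure. The forecaster reasoned that this closure would be costly because the product would carry a four-membered ring and the reactant would give up its conjugated diene. It expected the amino group on C3 and the hydroxyl group on C8 to ease the twisted transition state. It expected the amino group on C1 and the methyl groups to add a little more donation. The forecaster guessed a barrier somewhat below that of the unsubstituted parent. It thought the step should be endothermic, so the transition state should resemble the product and come late. The forecaster reasoned that bond formation and pi reorganization would make up a single event, so the path should run in one stage.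

For the numbers from here on, the level is B3LYP-D3(BJ)/def2-SVP in the gas phase and the energies are given in electronic energy, unless something else is named; a barrier is counted from the minimum at the reactant end of the path. Charges are IAO charges and bond orders are Wiberg bond orders in the IAO basis.

What is there to look at on the way up? The gap between the two ends of the chain is the thing to watch. At 26% of the stretch of the path in which the bonds change the electronic energy at B3LYP-D3(BJ)/def2-SVP in the gas phase is 32.0 kcal/mol above the minimum at the reactant end of the path, with C3-C8 at 2.57 Å (bond order 0.16).

Where along the path does the top lie, and how high is it? The transition state comes at 57% of the stretch of the path in which the bonds change. The saddle point comes with a barrier of 40.0 kcal/mol in electronic energy above the minimum at the reactant end of the path at B3LYP-D3(BJ)/def2-SVP in the gas phase, and beside it stands a barrier of 42.4 kcal/mol in electronic energy above the minimum at the reactant end of the path at ωB97M-V/def2-TZVP//B3LYP-D3(BJ)/def2-SVP in the gas phase. On the height, the blind forecast of 37.0 kcal/mol for the barrier in electronic energy above the minimum at the reactant end of the path at B3LYP-D3(BJ)/def2-SVP in the gas phase came out 3.0 kcal/mol too low.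

How does the new bond stand against that place on the path? C3-C8 reaches half of its change at 61% of the stretch of the path in which the bonds change. As for the position of the saddle point, the blind forecast that the transition state would be late does not hold: judged by how far the bond changes have come, the transition state is central.

And how many stages does the path have? The forecast that the path would run in one stage holds: the path runs in one stage.

What is left to see beyond the saddle point? The same pair of atoms remains the one to watch. At 96% of the stretch of the path in which the bonds change the electronic energy at B3LYP-D3(BJ)/def2-SVP in the gas phase is 21.5 kcal/mol above the minimum at the reactant end of the path, with C3-C8 at 1.72 Å (bond order 0.84). At 96% of that stretch the path is not yet at its end: the energy there lies 15.5 kcal/mol above the minimum at the product end of the path. The calculation gives a reaction energy of 6.0 kcal/mol in electronic energy between the minima at the two ends of the path at B3LYP-D3(BJ)/def2-SVP in the gas phase.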